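Question: for the step `NN[C:8](=O)[C:9](=[O:5])[CH2:7]N>>[O+:5]#[C-:9].NN[C:8](=O)[CH2:7]N`, what separates its barrier in two kinds of calculation, where does it stand among its class, and what is to be allowed for on a next step of the class?

C7-C8 has to be made, and C7-C9 and C8-C9 have to be broken. What changes in this step is this: a carbon-carbon bond forms, two carbon-carbon bonds break and a carbon-oxygen double bond becomes a triple bond; the class of this step holds steps that start from one molecule, taken from two public data sets and computed anew, that share one pattern of such changes with it. Membership goes by the changing bonds and by which of them share an atom, not by what else the molecule bears; the largest member has 10 non-hydrogen atoms.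

The reactant `NN[C:8](=O)[C:9](=[O:5])[CH2:7]N` is an open chain, an alpha-keto hydrazide, with two adjacent carbonyl carbons at its centre. C9 is the ketone carbon: it carries O5 by a double bond and has C7 and C8 as its two carbon neighbours. C7 is a methylene carbon that bears a primary amino group. C8 is the hydrazide carbon: it bears its own oxygen by a double bond and the first nitrogen of a hydrazine unit, whose terminal nitrogen ends the chain. C7 and C8 are each bonded to C9 and not to each other. C9 and O5 depart as carbon monoxide, `[C-:9]#[O+:5]`: C9-O5 rises to a triple bond, with a formal negative charge on C9 and a formal positive charge on O5. What is new in the other product, `NN[C:8](=O)[CH2:7]N`, is C7-C8, which joins the methylene carbon directly to the hydrazide carbon.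

Gas phase, electronic energies, barriers from the minimum at the reactant end of the path; the geometries come from B3LYP-D3(BJ)/def2-SVP. -1.4 kcal/mol: by so much this step's barrier moves from B3LYP/def2-SVP, 65.1 kcal/mol, to B3LYP-D3(BJ)/def2-SVP, 63.7 kcal/mol. Among the 37 steps of its class computed alike the median move is -0.8 kcal/mol; between -1.5 kcal/mol and 0.0 kcal/mol lie eight of ten: this step lies inside that span. For a next step of this class computed alike, add the class's median to its barrier at B3LYP/def2-SVP and allow 0.8 kcal/mol either way for the barrier at B3LYP-D3(BJ)/def2-SVP: the sum lay that near in eight of ten or more of the steps counted. This step's own barriers, 65.1 kcal/mol at B3LYP/def2-SVP and 63.7 kcal/mol at B3LYP-D3(BJ)/def2-SVP, differ by 1.4 kcal/mol; adding the median gives 64.3 kcal/mol and leaves 0.6 kcal/mol: within the allowance. This step is one of the 37 steps counted.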